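Start with the rings and the single bond between them. Take `[c:4]12[n:8](-[c:2]3[c:1]([CH3:9])c(cc[cH:7]3)C)[n:5]c(C)c1C(=O)CC([CH2:6]2)(C)C`, molecule A: a benzene ring with two methyl groups on neighbouring carbons, bonded through C2 to N8 of a five-membered ring. That five-membered ring holds N8 and N5 side by side, carries a methyl group of its own, and is fused to a six-membered ring with a ketone and a carbon bearing two methyl groups. Now take `c1(cc(ccc1OC)Cn1c2nc(N3[C@@H](CCC3)CO)n[cH:18][c:11]2[c:13](-[c:16]2[n:10]cc[n:14]2[CH3:17])[cH:15]c1=O)Cl`, molecule B: a five-membered ring with N10 and N14, bonded through C16 to C13 of a six-membered ring with a lactam carbonyl, and that ring is fused to a second six-membered ring containing two nitrogens. Each shows a rotation about the bond that joins two aromatic rings, through the plane. What is alike at the moving part? Each axis joins a five-membered ring to a six-membered ring, and what differs is the atom on the five-membered side: nitrogen in molecule A, carbon in molecule B. OrbMol v2 (a neural network potential) provided both geometries and energies. What flanks each axis? Next to the axis of molecule A, C1 bears a methyl group, C7 bears a hydrogen, C4 belongs to a fused ring and N5 is bare. Next to the axis of molecule B, N10 is bare, N14 bears a methyl group, C15 bears a hydrogen and C11 belongs to a fused ring.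

Follow molecule A over the top first. Going through the plane brings C4 of molecule A past C7 and N5 past C1. The angle between the two ring planes of molecule A moves from about 65° through 5° at the top of the barrier to about 70°. Where C4 of molecule A passes C7, the nearest approach is H6···H7 at 1.82 Å. At the top of the barrier, where N5 of molecule A meets C1, N5···H9 is down to 2.37 Å. What happens to the axis bond itself? At the top of the barrier N8-C2 of molecule A comes to 1.44 Å; it is 1.43 Å in the starting form and 1.43 Å in the final form.

Now walk molecule B through the same passage. At the top of the barrier N14 of molecule B faces C15 and N10 faces C11. The angle between the two ring planes of molecule B reads 0° at the top of the barrier, against about 40° in the starting form and about 40° in the final form. On the edge where N14 of molecule B faces C15, the closest contact at the top of the barrier is H17···H15 at 2.05 Å. Where N10 of molecule B passes C11, N10···H18 closes to 2.10 Å at the top of the barrier. And its axis bond? At the top of the barrier C16-C13 of molecule B comes to 1.48 Å; it is 1.47 Å in the starting form and 1.47 Å in the final form.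

You now have the shapes. Where do they come from? The potential stands in for ωB97M-V/def2-TZVPD. What does the passage cost? The scale is gas-phase electronic energy, from the starting form. You pay a climb of 11.4 kcal/mol to the saddle point for molecule A, and you pay a barrier of 3.7 kcal/mol for molecule B. A single starting conformer stands behind each barrier. Where does each passage end? The end of molecule A lies at 0.3 kcal/mol against the start, which counts as level. The end minus the start of molecule B comes to 0.1 kcal/mol, and the two count as level. Each molecule has a single computed transition state here, and more may exist. Now set the two costs side by side. The barrier of molecule A is 7.7 kcal/mol higher than that of molecule B. Before you credit the axis, look at the drawings again: molecule B carries a pyrrolidine ring and a benzyl group with chlorine and methoxy on it, away from its axis. These are different molecules, so a gap in barrier need not come from the axis alone.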